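Drawing first: `C[N+:4](=[CH2:1])[CH-:9]/[C:6](C)=[C:2](/c1ccncc1)[CH3:3]>>C[N:4]([CH3:1])/[CH:9]=[C:6](/C)[C:2](c1ccncc1)=[CH2:3]`. C3 is a methyl carbon on C2, and C2 also carries a pyridyl ring and is double-bonded to C6. C6 bears a second methyl group and is joined to C9, the carbon with the formal negative charge. C9 sits on N4, which holds the positive charge, a methyl group of its own, and the methylene carbon C1 through a double bond.

The step drawn here, read from left to right, is a [1,6] shift of hydrogen from a methyl group, cis to the dipole on the far carbon of the vinyl group, to the methylene end of a vinyl azomethine ylide, giving an N-methyl-1-aminodiene.

So what has to change? H3 leaves C3 and ends on C1: H3-C3 breaks and H3-C1 forms. The chain has to rearrange as well. C3-C2 rises to a double bond, C6-C9 rises to a double bond, C2-C6 drops to a single bond and N4-C1 drops to a single bond. The product drawing has no formal charges left.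

Open questions: how far from C3 and C1 does H3 stand at the saddle point? Which of the two bonds to H3 has come further there? What happens to the chain bonds meanwhile? What charge does H3 carry on its way across? How high is the climb, and where does the step end?

By bond order is meant the Wiberg bond order in the IAO basis, by charge the IAO charge, at B3LYP-D3(BJ)/def2-SVP. For the geometry, take H3-C3 at 1.12 Å at the reactant end of the path. The optimised saddle point has lengths of 1.50 Å for H3-C1 and 1.28 Å for H3-C3 at the transition state, and the new bond ends with H3-C1 at 1.11 Å at the product end of the path. In bond order, the saddle point has an H3-C3 bond order of 0.57 at the transition state and an H3-C1 bond order of 0.36. H3-C3 stands at 36% of its change in bond order, and H3-C1 stands at 35% of its change in bond order. At the transition state, H3-C3 and H3-C1 are about equally far along.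

Now the chain. The calculation finds a C3-C2 bond order of 1.26 at the transition state and a C6-C9 bond order of 1.42. Beside these stand a C2-C6 bond order of 1.36 and an N4-C1 bond order of 1.24.

For the migrating hydrogen, the charges are 0.13 e on H3 at the reactant end of the path and 0.13 e on H3 at the transition state.

Along the path the bonds change in one stage, and the saddle point is early.

Now the energies. What follows is enthalpy at PBE0-D3(BJ)/def2-SVP on geometries from B3LYP-D3(BJ)/def2-SVP in the gas phase, with each barrier counted from the minimum at the reactant end of the path, wherever nothing else is named. The step has a -0.3 kcal/mol barrier in enthalpy above the minimum at the reactant end of the path at PBE0-D3(BJ)/def2-SVP//B3LYP-D3(BJ)/def2-SVP in the gas phase. The diene product comes with a reaction energy that comes to -20.5 kcal/mol in enthalpy between the minima at the two ends of the path at PBE0-D3(BJ)/def2-SVP//B3LYP-D3(BJ)/def2-SVP in the gas phase.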